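Notes to self on this step, drawn as `C[C:7]#[C:8]C.c1cncc([S:2][OH:3])c1>>C/[CH:7]=[C:8](\C)[S@@:2](c1cccnc1)=[O:3]`. C7 and C8 each carry one methyl group and nothing else, so the two alkyne carbons are alike in the drawing. S2 sits on a carbon of the pyridine ring and on O3, and O3 holds H3. The step drawn here, read from left to right, is a syn addition of a sulfenic acid to an alkyne over five centres, giving the vinyl sulfoxide. Partner A is `C[C:7]#[C:8]C`, which bears C7 and C8, and partner B is `[OH:3][S:2]c1cccnc1`, which bears H3, S2 and O3.

Now the bookkeeping from the drawing. C7-H3 forms, C8-S2 forms, and O3-H3 breaks. C7-C8 is drawn triple on the left and double on the right, and S2-O3 goes from single to double. O3 stays on S2, and the ring nitrogen is among none of the named atoms. H3 has to move from O3 to C7, and S2 has to bond to C8. Open points: how long are these three bonds at the saddle point, how far has each one come, and which partner gives up electrons?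

Start with the geometry. The optimised saddle point has 1.36 Å for C7-H3 and 2.45 Å for C8-S2 and 1.23 Å for O3-H3 at the transition state. For comparison, partner B has O3-H3 measuring 0.98 Å at the reactant end of the path, and the vinyl sulfoxide has C7-H3 measuring 1.10 Å at the product end of the path and C8-S2 measuring 1.84 Å.

Next, progress along each bond. Charges are IAO charges and bond orders are Wiberg bond orders in the IAO basis, at B3LYP-D3(BJ)/def2-SVP. C7-H3 has made 44% of its change in bond order at the transition state, and C8-S2 has made 38% of its change in bond order. O3-H3 has made 45% of its change in bond order. What about the hydrogen in transit, caught between O3 and C7? O3-H3 and C7-H3 are about equally far along at the transition state, and along the path O3-H3 and C7-H3 change together. Where does the saddle point lie between the two ends? On average the three forming and breaking bonds stand at 43% of their change in bond order at the transition state, and the transition state is central. Does the path break up into stages? The path runs in one stage.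

Which way does charge go? Partner B has given up 0.05 e of charge at the transition state, and partner A has taken up 0.05 e of charge at the transition state. Looking at the sulfur itself, S2 carries a charge of 0.41 e on S2 at the reactant end of the path and a charge of 0.63 e on S2 at the transition state.

On to energies. The level is ωB97M-V/def2-TZVP//B3LYP-D3(BJ)/def2-SVP in the gas phase, the energies are given in electronic energy and a barrier is counted from the separated molecules, unless something else is named. How high is the climb? The calculation puts the step at a 16.5 kcal/mol barrier in electronic energy above the separated molecules at ωB97M-V/def2-TZVP//B3LYP-D3(BJ)/def2-SVP in the gas phase. And what does it cost to bend each partner into its saddle-point shape? In the calculation, the electronic distortion energy of partner A at B3LYP-D3(BJ)/def2-SVP in the gas phase, 18.8 kcal/mol, is smaller than that of partner B, 27.6 kcal/mol. Opposite those two costs stands an electronic interaction energy of -35.8 kcal/mol between the two distorted partners at the transition state at B3LYP-D3(BJ)/def2-SVP in the gas phase. Where does the step end? Last comes a reaction energy that comes to -27.5 kcal/mol in electronic energy between the separate, relaxed molecules of the two sides at ωB97M-V/def2-TZVP//B3LYP-D3(BJ)/def2-SVP in the gas phase.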